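`[H]/[N:4]=[C:1](\O)C(C)[CH:2](N)[OH:9]`

The atoms at which bonds change in this case close a ring of six at the transition state: C1, N4, H9, O9, C2 and H2. The ring can be traced in the labelled reaction, `[H]/[N:4]=[C:1](\O)C(C)[CH:2](N)[OH:9]>>CC([CH:1](O)[NH2:4])[C:2](N)=[O:9]`. In the reactant `[H]/[N:4]=[C:1](\O)C(C)[CH:2](N)[OH:9]` the carbon C1 carries a hydroxyl group and is doubly bonded to N4, which bears one hydrogen. A carbon bearing a methyl group links C1 to C2, and C2 holds an amino group, the hydrogen H2 and the hydroxyl oxygen O9 with its hydrogen H9. In the product `CC(C(N)=O)C(N)O` both hydrogens have changed sides.

Read from the drawn structures, two hydrogens travel across the ring. H9 leaves oxygen for nitrogen: O9-H9 breaks and N4-H9 forms. H2 leaves one carbon for the other: C2-H2 breaks and C1-H2 forms. Alongside these, C2-O9 rises to a double bond, and C1-N4 drops to a single bond. The end at C2 is thereby turned into an amide, while C1 ends with four single bonds.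

The structures leave several matters open. Do the two hydrogens cross the ring at one time, or one after the other? Where on the path does the transition state lie? How high is the barrier? The discussion below follows the computed path from the reactant end and takes these questions as they arise.

Two conventions are needed. On the energies, what follows is electronic energy at B3LYP-D3(BJ)/def2-SVP in the gas phase wherever nothing else is named, with each barrier counted from the minimum at the reactant end of the path. On the bonds, bond orders are Wiberg bond orders in the IAO basis.

The place to look near the start of the stretch is H9, which stands between O9 and N4, and beside it H2 on C2. In the calculation, at 23% of the stretch of the path in which the bonds change the electronic energy at B3LYP-D3(BJ)/def2-SVP in the gas phase is 29.9 kcal/mol above the minimum at the reactant end of the path, with C1-H2 at 2.10 Å (bond order 0.02), N4-H9 at 1.34 Å (0.39), C2-H2 at 1.16 Å (0.86), O9-H9 at 1.23 Å (0.50).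

What to look at next is the hydrogen on carbon, and with it the location of the energy maximum. As to the location, the transition state lies at 54% of the stretch of the path in which the bonds change. At that geometry the four bonds to hydrogen can be inspected side by side: at 54% of the stretch of the path in which the bonds change the electronic energy at B3LYP-D3(BJ)/def2-SVP in the gas phase is 48.8 kcal/mol above the minimum at the reactant end of the path, with C1-H2 at 1.81 Å (bond order 0.25), N4-H9 at 1.08 Å (0.70), C2-H2 at 1.48 Å (0.49), O9-H9 at 1.58 Å (0.18). How does this position rank on the scale of bond change? The computed answer is that judged by how far the bond changes have come, the transition state is central.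

The question of sequence can now be taken up for the pairs on which the calculation gives a verdict. For the two bonds to H9, along the path O9-H9 and N4-H9 change together. Set against the departure of H2 from C2, along the path O9-H9 changes before C2-H2. For the arrival of H2 at C1, along the path C1-H2 lags behind N4-H9. As to the form of the profile, the path runs in one stage.

There remains the height of the climb. The path itself yields a barrier of 48.8 kcal/mol in electronic energy above the minimum at the reactant end of the path at B3LYP-D3(BJ)/def2-SVP in the gas phase. A single-point energy on the same geometries returns a barrier of 54.7 kcal/mol in electronic energy above the minimum at the reactant end of the path at ωB97M-V/def2-TZVP//B3LYP-D3(BJ)/def2-SVP in the gas phase.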